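Start with the groups on the reacting atoms, as they are drawn in this reaction: `C[Si](C)(C)C/[C:9](=[N:7]\C)[O:3][C:8](C)=O>>C[Si](C)(C)C[C:9]([N:7](C)[C:8](C)=O)=[O:3]`. The step drawn here, read from left to right, is a Mumm rearrangement. What do you have on the left? One molecule, with C9 at its centre. C9 carries a trimethylsilylmethyl group, a methylene whose carbon is bonded to a silicon bearing three methyl groups. C9 is also double-bonded to N7 and single-bonded to O3. N7 bears one methyl group. O3 links C9 to C8, and C8 is the carbonyl carbon of an acetyl group, with its own doubly bonded oxygen and a methyl group. What do you have on the right? One molecule again, an isomer of the first, and this one is an imide: N7 now has three carbon partners, namely its methyl group, C9 and C8, and both C8 and C9 are carbonyl carbons. Which bonds change? The new bond is N7-C8, and O3-C8 breaks: the acetyl carbon C8 passes from O3 to N7. C9-O3 rises to a double bond, and C9-N7 drops to a single bond. O3, once a bridge between two carbons, is now the carbonyl oxygen on C9. Electronic energies in the gas phase are used throughout; each reaction energy is taken between the reactant and the product, each at its lowest located minimum; the geometries come from B3LYP-D3(BJ)/def2-SVP and stay the same at both levels. The reaction energy of this step is -18.8 kcal/mol at B3LYP-D3(BJ)/def2-SVP, -16.7 kcal/mol at B3LYP-D3(BJ)/def2-TZVP; the shift is +2.1 kcal/mol. Among the 147 steps counted for this class, the median shift is +2.1 kcal/mol, with eight of ten between +1.2 kcal/mol and +2.8 kcal/mol; among those counted, this step lies inside that span. Given a further step of the class, add 2.1 kcal/mol to its reaction energy at B3LYP-D3(BJ)/def2-SVP to estimate the one at B3LYP-D3(BJ)/def2-TZVP, usually to within 0.9 kcal/mol, as far as that span reaches from the median; it is the shift's spread that the margin measures: how near either level comes to the true value is another matter. Worked on this step, -18.8 kcal/mol plus 2.1 kcal/mol makes -16.7 kcal/mol: the value at B3LYP-D3(BJ)/def2-TZVP, to the tenth.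

How often such an estimate holds was counted on some computed cases of the class; for further cases it may hold less often.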